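`C[Si](C)(C)C[S@:5]([CH2:6][CH:8]=[CH2:1])=[O:4]`

On the sulfur atom S5 of the reaction `C[Si](C)(C)C[S@:5]([CH2:6][CH:8]=[CH2:1])=[O:4]>>C[Si](C)(C)C[S:5][O:4][CH2:1][CH:8]=[CH2:6]` sit three groups: the oxygen O4, an allyl chain bound through its methylene carbon C6, and a trimethylsilylmethyl group. As drawn, from left to right, this step is a [2,3]-sigmatropic rearrangement of an allylic sulfoxide or selenoxide (the Mislow-Evans type). The reactant is a sulfoxide: S5 carries O4 by a double bond and is drawn with a defined configuration. The allyl chain runs from C6 through the methine carbon C8 to the terminal methylene carbon C1, with its double bond between C8 and C1. C6 stands next to sulfur, and C1 lies three bonds from sulfur along the chain. The silicon atom bears three methyl groups and is joined to sulfur through one methylene carbon; this carbon and the silicon carry no labels, and the bond from sulfur to that carbon stands on both sides of the arrow. One bond forms and one breaks: C1-O4 forms and C6-S5 breaks. C8-C6 rises to a double bond, C1-C8 drops to a single bond, and S5-O4 drops to a single bond. C1 and C6 each bear two hydrogens on both sides of the arrow, and C8 bears one. At the saddle point the reacting atoms S5, O4, C1, C8 and C6 form a ring of five atoms. The product is a sulfenate ester: O4 now links S5 to C1, the allyl chain hangs from O4 by the carbon that was its terminus, and C6 is the new terminal methylene carbon. The drawn configuration at sulfur is gone. Both barriers are electronic energies in the gas phase, counted from the reactant at its lowest located minimum, on geometries from B3LYP-D3(BJ)/def2-SVP. 15.7 kcal/mol at B3LYP-D3(BJ)/def2-SVP, 21.8 kcal/mol at B3LYP-D3(BJ)/def2-TZVP: this step's barrier moves by +6.1 kcal/mol between the two. In its class, 114 steps computed alike, the same change comes to +5.9 kcal/mol in the median and to between +2.4 kcal/mol and +7.3 kcal/mol in eight of ten: this step lies inside that span. What to allow for on a next step of this class computed alike: 3.5 kcal/mol around the barrier at B3LYP-D3(BJ)/def2-SVP with the class's median added, as in eight of ten or more of these steps. On this step itself 15.7 kcal/mol with the median added gives 21.6 kcal/mol, 0.2 kcal/mol from the 21.8 kcal/mol at B3LYP-D3(BJ)/def2-TZVP: within that allowance; with nothing added the two barriers lie 6.1 kcal/mol apart; this step is one of the 114 steps counted.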